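How high is the barrier of this step, and does that number depend on the level of theory?

Let us begin with the drawing, and take it slowly: `CC[N+:4](=[CH2:8])[O-:7].COC(=O)C[C:2]#[CH:6]>>CC[N:4]1[CH2:8][C:2](CC(=O)OC)=[CH:6][O:7]1`. In the left-hand molecule, N4 carries an ethyl group and a formal positive charge. It is bonded to O7, which bears the negative charge, and to C8, a methylene end. In the other molecule, C6 is the terminal carbon of the triple bond and keeps its hydrogen. C2, its neighbour, carries a methylene link that leads on to the methyl ester group. Now look at the right-hand side. Two bonds form, C8-C2 and O7-C6, and the product holds a five-membered ring of N4, C8, C2, C6 and O7. C8-N4, drawn double on the left, drops to a single bond. C2-C6, drawn triple on the left, is drawn double on the right, with the ester chain still on C2.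

The step drawn here, read from left to right, is a 1,3-dipolar cycloaddition of a nitrone to an alkyne.

At the saddle point the reacting atoms form a ring of five atoms. That saddle point and the minima on both sides were optimised at B3LYP-D3(BJ)/def2-SVP, and every other level you will meet here is a single point on those same structures. So three questions are open. How high is the barrier at the level of the optimisation? What does each of the other levels give? And how large is each shift between them?

Energies are given in electronic energy at B3LYP-D3(BJ)/def2-SVP in the gas phase, unless something else is named, and a barrier is counted from the separated molecules. The reference number for this step is a 5.9 kcal/mol barrier at B3LYP-D3(BJ)/def2-SVP in the gas phase, in electronic energy, above the separated molecules.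

Now the single points, one basis set after another. The first of them gives the step a 7.4 kcal/mol barrier at M06-2X/6-31G(d)//B3LYP-D3(BJ)/def2-SVP in the gas phase, in electronic energy, above the separated molecules. The second basis set brings a 10.8 kcal/mol barrier at M06-2X/6-311+G(d,p)//B3LYP-D3(BJ)/def2-SVP in the gas phase, in electronic energy, above the separated molecules. With the third, the calculation arrives at a 12.3 kcal/mol barrier at M06-2X/def2-TZVP//B3LYP-D3(BJ)/def2-SVP in the gas phase, in electronic energy, above the separated molecules. A second functional closes the row, with a 13.7 kcal/mol barrier at ωB97X-D/def2-TZVP//B3LYP-D3(BJ)/def2-SVP in the gas phase, in electronic energy, above the separated molecules.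

What about the far end of the path, the ring product against the two starting molecules? The reference here is a -52.0 kcal/mol reaction energy at B3LYP-D3(BJ)/def2-SVP in the gas phase, in electronic energy, between the separate, relaxed molecules of the two sides. In the same order, the single points begin with a -58.1 kcal/mol reaction energy at M06-2X/6-31G(d)//B3LYP-D3(BJ)/def2-SVP in the gas phase, in electronic energy, between the separate, relaxed molecules of the two sides. Next comes a -50.8 kcal/mol reaction energy at M06-2X/6-311+G(d,p)//B3LYP-D3(BJ)/def2-SVP in the gas phase, in electronic energy, between the separate, relaxed molecules of the two sides. The third basis set brings a -49.7 kcal/mol reaction energy at M06-2X/def2-TZVP//B3LYP-D3(BJ)/def2-SVP in the gas phase, in electronic energy, between the separate, relaxed molecules of the two sides. The row ends with a -50.0 kcal/mol reaction energy at ωB97X-D/def2-TZVP//B3LYP-D3(BJ)/def2-SVP in the gas phase, in electronic energy, between the separate, relaxed molecules of the two sides.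

That leaves your question about the dependence on level, so let us return to the barrier and set each single point against the reference. For the first basis set, in electronic energy in the gas phase, the change from B3LYP-D3(BJ)/def2-SVP to M06-2X/6-31G(d)//B3LYP-D3(BJ)/def2-SVP raises the barrier, counted from the separated molecules, by 1.5 kcal/mol. For the second, in electronic energy in the gas phase, the change from B3LYP-D3(BJ)/def2-SVP to M06-2X/6-311+G(d,p)//B3LYP-D3(BJ)/def2-SVP raises the barrier, counted from the separated molecules, by 4.9 kcal/mol. For the third, in electronic energy in the gas phase, the change from B3LYP-D3(BJ)/def2-SVP to M06-2X/def2-TZVP//B3LYP-D3(BJ)/def2-SVP raises the barrier, counted from the separated molecules, by 6.4 kcal/mol. For the second functional, in electronic energy in the gas phase, the change from B3LYP-D3(BJ)/def2-SVP to ωB97X-D/def2-TZVP//B3LYP-D3(BJ)/def2-SVP raises the barrier, counted from the separated molecules, by 7.8 kcal/mol.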